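`C[C:5]1(C)[C:4](=O)[CH:8]=[C:6]1C=O`

Let us start with what sits on the atoms at the board. C4 is a ring carbonyl carbon, with its oxygen drawn double-bonded. Its neighbour C5 is a saturated ring carbon carrying two methyl groups. C6 is joined to C5 and carries the aldehyde group, and C6 is double-bonded to C8, the ring carbon with one hydrogen, which closes the four-membered ring back to C4. We write the step out in full: `C[C:5]1(C)[C:4](=O)[CH:8]=[C:6]1C=O>>C[C:5](C)=[C:6](C=O)[CH:8]=[C:4]=O`. The step drawn here, read from left to right, is an electrocyclic ring opening of a cyclobutenone to a vinylketene.

Reading across the arrow, one bond breaks, C4-C5, and no two atoms that were apart become bonded. C4-C8 rises to a double bond, C6-C5 rises to a double bond, and C8-C6 drops to a single bond. On the right, C4 is the central carbon of the ketene, C5 is an alkene carbon with both methyl groups in place, and the aldehyde group stays on C6.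

Let us hear what a forecaster made of these structures. The forecaster reasoned that the carbonyl carbon C4 would readily become the central ketene carbon. It reasoned that the aldehyde group on C6 would delocalize charge across the breaking bond and would lower the barrier slightly. The forecaster inferred a figure for the barrier from these points. The forecaster argued that the opening of the ring and the gain in conjugation would balance the cost of cleaving the bond, so the transition state should sit near the midpoint. The forecaster expected a single stage through one transition state, since the reorganization of the pi system should accompany the breaking bond continuously.

Now we walk the path, and we fix the convention for energies: barriers are counted from the minimum at the reactant end of the path; unless something else is named they are given in electronic energy, in the gas phase, at B3LYP-D3(BJ)/def2-SVP. For the bonds, by bond order is meant the Wiberg bond order in the IAO basis, by charge the IAO charge. Our eyes stay on C4-C5, the bond to watch from here on. 4% into the stretch of the path in which the bonds change, the electronic energy at B3LYP-D3(BJ)/def2-SVP in the gas phase stands at 12.0 kcal/mol above the minimum at the reactant end of the path; C4-C5 is 1.67 Å long (bond order 0.84).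

Where does the transition state lie? The transition state comes at 54% of the stretch of the path in which the bonds change. The blind forecast that the transition state would be central holds: judged by how far the bond change has come at the transition state, 58% (under 40% early, over 60% late), the transition state is central; the per cent of the stretch says where it lies on the way, which is another measure. At the saddle point we look at C4-C5 again: 54% into the stretch of the path in which the bonds change, the electronic energy at B3LYP-D3(BJ)/def2-SVP in the gas phase stands at 27.5 kcal/mol above the minimum at the reactant end of the path; C4-C5 is 2.09 Å long (bond order 0.41). The point at 54% of that stretch is not the path's end: its energy stands 32.6 kcal/mol above the minimum at the product end of the path. The calculation gives a reaction energy of -5.1 kcal/mol in electronic energy between the minima at the two ends of the path at B3LYP-D3(BJ)/def2-SVP in the gas phase.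

How high is the climb from the reactant end? The calculation arrives at a barrier in electronic energy above the minimum at the reactant end of the path at ωB97M-V/def2-TZVP//B3LYP-D3(BJ)/def2-SVP in the gas phase that comes to 31.5 kcal/mol. The path itself shows a barrier in electronic energy above the minimum at the reactant end of the path at B3LYP-D3(BJ)/def2-SVP in the gas phase that comes to 27.5 kcal/mol. The blind forecast of 27.0 kcal/mol for the barrier in electronic energy above the minimum at the reactant end of the path at B3LYP-D3(BJ)/def2-SVP in the gas phase was 0.5 kcal/mol too low, which counts as a hit. As for the course of the bonds, the blind forecast that the path would run in one stage holds: along the path the bonds change in one stage.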